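In `C[CH2:4]/[CH:7]=[CH:3]\[CH:2]=[CH2:1]` the migrating hydrogen H4 sits on C4, a saturated carbon that also bears a methyl group and is joined to C7. C7 and C3 share a double bond of cis geometry, and C3 is joined to C2, whose double bond ends in the unsubstituted methylene C1. To reach `C/[CH:4]=[CH:7]/[CH:3]=[CH:2]\[CH3:1]`, H4-C4 breaks and H4-C1 forms. C4-C7 rises to a double bond, C7-C3 drops to a single bond, C3-C2 rises to a double bond, and C2-C1 drops to a single bond.

The forecaster reasoned that the open chain would have to curl up, give away some conjugation and stretch a strong bond to hydrogen while the new one was only partly made. The forecaster thought that the methyl group on C4 would ease the transfer a little. For the reaction energy, the forecaster argued that the product diene would carry one alkyl substituent more than the reactant diene, and that the step should release some energy.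

For the energies, the level is ωB97M-V/def2-TZVP//B3LYP-D3(BJ)/def2-SVP in the gas phase and the energies are given in electronic energy, unless something else is named; a barrier is counted from the reactant at its lowest located minimum. The saddle point stands at a barrier of 38.0 kcal/mol in electronic energy above the reactant at its lowest located minimum at ωB97M-V/def2-TZVP//B3LYP-D3(BJ)/def2-SVP in the gas phase. On the height of this climb, the blind forecast of 37.0 kcal/mol for the barrier in electronic energy above the reactant at its lowest located minimum at ωB97M-V/def2-TZVP//B3LYP-D3(BJ)/def2-SVP in the gas phase came out 1.0 kcal/mol too low, which counts as a hit. The two sides of the step differ by a reaction energy in electronic energy between the separate, relaxed molecules of the two sides at ωB97M-V/def2-TZVP//B3LYP-D3(BJ)/def2-SVP in the gas phase that comes to -3.1 kcal/mol. The blind forecast of -4.0 kcal/mol for the reaction energy in electronic energy between the separate, relaxed molecules of the two sides at ωB97M-V/def2-TZVP//B3LYP-D3(BJ)/def2-SVP in the gas phase came out 0.9 kcal/mol too low, which counts as a hit.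

The same saddle point can be quoted in other kinds of energy. Zero-point energy is the vibrational energy that a molecule keeps even in its lowest vibrational state. With it included, the calculation has a barrier of 35.1 kcal/mol in electronic energy with zero-point energy above the reactant at its lowest located minimum at ωB97M-V/def2-TZVP//B3LYP-D3(BJ)/def2-SVP in the gas phase. The thermal terms then lead to a barrier of 34.5 kcal/mol in enthalpy above the reactant at its lowest located minimum at ωB97M-V/def2-TZVP//B3LYP-D3(BJ)/def2-SVP in the gas phase. Next in the series comes a barrier of 36.2 kcal/mol in free energy (harmonic, 1 atm) above the reactant at its lowest located minimum at ωB97M-V/def2-TZVP//B3LYP-D3(BJ)/def2-SVP in the gas phase. With the other treatment of the low modes the result is a barrier of 35.8 kcal/mol in free energy (low modes after Grimme, 1 atm) above the reactant at its lowest located minimum at ωB97M-V/def2-TZVP//B3LYP-D3(BJ)/def2-SVP in the gas phase. At the other standard state the harmonic value is a barrier of 36.2 kcal/mol in free energy (harmonic, 1 M) above the reactant at its lowest located minimum at ωB97M-V/def2-TZVP//B3LYP-D3(BJ)/def2-SVP in the gas phase.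

There remains the level of theory: with the saddle point and the minima on both sides kept as optimised at B3LYP-D3(BJ)/def2-SVP, the barrier in electronic energy above the reactant at its lowest located minimum in the gas phase comes to 34.5 kcal/mol at B3LYP-D3(BJ)/def2-SVP, 37.1 kcal/mol at B3LYP/6-31G(d), 37.4 kcal/mol at M06-2X/6-31G(d), 37.9 kcal/mol at M06-2X/def2-TZVP and 38.0 kcal/mol at ωB97M-V/def2-TZVP.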